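Start with the groups at the reacting atoms, and read them off this drawing: `C[C:8]#[N+:3][N-:6][C:9](c1cc(F)cc(F)c1)=[O:4]>>C[c:8]1[n:3][n:6][c:9](-c2cc(F)cc(F)c2)[o:4]1`. As drawn, from left to right, this step is a ring closure of an N-acyl nitrile imine to a 1,3,4-oxadiazole. What sits on C8? You find a methyl group there, and C8 is drawn with a triple bond to N3. What sits on C9? You find a phenyl ring with a fluorine at each meta position. The left side is one open-chain molecule with two formal charges, plus on N3 and minus on N6, and O4 is the carbonyl oxygen on C9. How many atoms lie along the chain from C8 to O4? Five, counting both ends. The right side is one neutral molecule, an oxadiazole, and its five-membered ring holds that whole chain. Which bond is new on the product side? C8-O4 forms, and O4 is now bonded to both C8 and C9. Which bond is gone? You will find none broken outright: every other link between the labelled atoms is still drawn on the right, and what differs is its order. Write the product ring with alternating bonds and you can read this off. C9-O4 drops to a single bond, N6-C9 rises to a double bond, and C8-N3 drops to a double bond.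

Throughout this class one molecule becomes another; each reaction energy is the difference between the reactant and the product, each at its lowest located minimum: what the product side has, less what the reactant side has; the geometries, the harmonic frequencies and the energies all come from one level, B3LYP-D3(BJ)/def2-SVP in the gas phase. This step's reaction energy is -31.0 kcal/mol in electronic energy and -29.3 kcal/mol with zero-point energy: a correction of +1.7 kcal/mol. Every vibration keeps some energy even at absolute zero, its zero-point energy; no molecule is gained or lost here, so the correction reflects stiffer or softer vibrations, not more or fewer of them. Over 14,077 computed steps of every class in which one molecule becomes another (up to 26 non-hydrogen atoms), around a median of 0.0 kcal/mol, four in five of the corrections lie from -0.9 kcal/mol to +1.8 kcal/mol; without a class to go by, the estimate is the electronic reaction energy itself, give or take 1.8 kcal/mol. For the 134 steps counted in this class alone the correction has a median of +1.6 kcal/mol and spans +1.5 kcal/mol to +1.9 kcal/mol in four cases of five; this step lies inside that range. On a further step of the class the estimate of the reaction energy with zero-point energy is its electronic reaction energy plus 1.6 kcal/mol, give or take 0.3 kcal/mol (how far that range reaches from its median); what the margin covers is the correction's spread, not the error of a reaction energy. On this step the coarser rule adds nothing: -31.0 kcal/mol against -29.3 kcal/mol computed, 1.7 kcal/mol apart, inside the coarser rule's margin of 1.8 kcal/mol. The class's rule, worked likewise: -31.0 kcal/mol plus 1.6 kcal/mol gives -29.4 kcal/mol, 0.1 kcal/mol from the computed -29.3 kcal/mol, inside the class's margin of 0.3 kcal/mol; the nearer estimate is the class's. On the same geometries the more reliable ωB97M-V/def2-TZVP gives this step an electronic reaction energy of -39.1 kcal/mol.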